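In `N#C[C:5]1(C#N)[CH2:4][N:3]1c1ccco1>>N#C[C-:5](C#N)[N+:3](c1ccco1)=[CH2:4]`, C5-C4 breaks and N3-C4 rises to a double bond. The reactant is a neutral, saturated three-membered ring of one nitrogen and two carbons: N3, C4 and C5. C5, one of the two ring carbons, carries two cyano groups, each attached through its own carbon, and has no hydrogen. C4, the other ring carbon, is a methylene carbon with two hydrogens and no further substituent. N3, the ring nitrogen, is bonded to both ring carbons and carries a furan ring as its third substituent. This furan is a five-membered ring of four carbons and one oxygen, and the furan carbon bound to N3 lies directly beside that oxygen. In the product the three-membered ring is gone: C4 is a methylene end, N3 bears a formal positive charge, and C5, the atom adjacent to N3, bears a formal negative charge. A card (the numbers of one class's reactions, counted together) of this reaction's class rests on 49 reactions that we have computed ourselves; each is, as drawn, a ring opening of an aziridine to an azomethine ylide; these reactions all start from an aziridine-2,2-dicarbonitrile with an aryl or hetaryl group on nitrogen. The setting: electronic energy, ωB97M-V/def2-TZVP//B3LYP-D3(BJ)/def2-SVP, the gas phase; a barrier is measured from the minimum at the reactant end of the path. On the card the middle eight tenths of the barriers run from 32.1 kcal/mol to 33.5 kcal/mol, around a median of 32.6 kcal/mol. How far the median of the others carries as an estimate, the members show: left out in turn and given it, they are missed by 0.6 kcal/mol on the mean; for 98% of them it lies within two kcal/mol. Made without this reaction, the estimate is 32.6 kcal/mol. This reaction's own calculation finds a barrier of 34.5 kcal/mol. Of the card's barriers eight in ten fill a range, and this one lies over its upper end. The estimate is 1.9 kcal/mol too low; this miss is larger than the card's mean error, 0.6 kcal/mol. At the saddle point, in eight of ten of the card's reactions C5-C4 measures between 2.00 Å and 2.02 Å; the card's estimate is 2.01 Å, the calculated length 2.01 Å.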